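Bonds to make and break, for `C/[N+:6]([CH2-:8])=[CH:1]\C#N.CC(C)(C)[CH:4]=[CH2:3]>>CC(C)(C)[C@@H:4]1[CH2:8][N:6](C)[C@H:1](C#N)[CH2:3]1`: C1-C3 and C8-C4 form, and nothing breaks outright. As drawn, from left to right, this step is a 1,3-dipolar cycloaddition of an azomethine ylide to an alkene.

The ylide is `C/[N+:6]([CH2-:8])=[CH:1]\C#N`. Its centre is N6, which carries the formal positive charge and a methyl group, with a single bond to C8 and a double bond to C1. C8 is a methylene end with two hydrogens and the formal negative charge. C1, the other end, has one hydrogen and the cyano group. Both carbons that react are therefore joined to N6, and only C1 bears a substituent.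

The alkene is `CC(C)(C)[CH:4]=[CH2:3]`. C3 is its terminal methylene, with two hydrogens. C4 is the inner alkene carbon, with one hydrogen and the tert-butyl group. C3-C4 is the double bond, and in this step it drops to a single bond, as does the ylide's C1-N6 double bond.

The pairing is fixed by the labels: C1, the cyano end of the ylide, bonds to the terminal carbon C3, and the methylene end C8 bonds to C4, the carbon with the tert-butyl group.

What is new in `CC(C)(C)[C@@H:4]1[CH2:8][N:6](C)[C@H:1](C#N)[CH2:3]1` is a five-membered ring of N6, C1, C3, C4 and C8, with the cyano and tert-butyl groups on ring carbons that have C3 between them. N6 is now neutral and still bears its methyl group. C1 and C4 each bear a hydrogen and their substituent, and each is now a stereocentre.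

Geometries from B3LYP-D3(BJ)/def2-SVP; on them electronic energies in the gas phase, barriers from the separated molecules. The path computed for this step runs through the endo saddle point. -0.5 kcal/mol: by so much this step's barrier moves from M06-2X/def2-TZVP, 6.1 kcal/mol, to ωB97M-V/def2-TZVP, 5.6 kcal/mol. Among the 61 steps of its class computed alike the median move is -0.3 kcal/mol; between -0.7 kcal/mol and 0.0 kcal/mol lie eight of ten: this step lies inside that span. The class's median move, -0.3 kcal/mol, is small: what counts on a next step of this class computed alike is the allowance: the barrier at M06-2X/def2-TZVP with the median added came within 0.4 kcal/mol of the barrier at ωB97M-V/def2-TZVP in eight of ten or more of these steps. Tried on this step: 5.8 kcal/mol expected, 5.6 kcal/mol found at ωB97M-V/def2-TZVP: off by 0.2 kcal/mol, inside the allowance.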